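Three bonds are at stake in `C1(CCc2c(OC[C@:8]3([O:9][C:7](=[O:6])C)[CH2:5]CN(C[C@H]3O)c3c(cc(Cl)cc3F)F)ccc(c2N1)F)=O>>C[C:7]([OH:6])=[O:9].c1(Cl)cc(F)c(c(F)c1)N1C[CH:5]=[C:8]([C@H](O)C1)COc1c2CCC(=O)Nc2c(F)cc1`: O6-H5, O9-C8 and C5-H5. O6-H5 forms, and O9-C8 and C5-H5 break. As drawn, the step is a loss of acetic acid from an acetate.

The reacting atoms lie in two parts of the reactant. The ring is six-membered and holds a nitrogen that carries an aryl ring with two fluorine atoms and one chlorine atom. On this ring, C8 bears O9 of the acetate group and a methylene group joined to an aryl ether oxygen. One ring neighbour of C8 is a carbon with a hydroxyl group; the other is C5, which carries H5 and is joined to a methylene group next to the ring nitrogen. In the acetate group, C7 bears a methyl group, is double-bonded to O6 and single-bonded to O9. In the products, C7-O9 becomes a double bond, C7-O6 becomes single, and C8-C5 rises to a double bond within the ring.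

How long are O9-C8, C5-H5 and O6-H5 at the saddle point? The computed structure has an O6-H5 separation of 1.42 Å and O9-C8 at 2.16 Å and C5-H5 at 1.25 Å in the transition structure. For comparison, the computation yields O9-C8 measuring 1.46 Å at the path's start and C5-H5 at 1.08 Å at the start of the path. The computed acetic acid has O6-H5 of length 0.98 Å at the product end of the path.

What of the bonding at the saddle point? For what comes next, GFN2-xTB yielded the bond orders, of Wiberg's kind. Around H5, the computation gives a bond order of 0.52 for C5-H5 at the transition state and a bond order of 0.28 for O6-H5. At the ring carbon C8, the figure is a bond order of 0.22 for O9-C8. Across the acetate group, the same structure has a bond order of 1.45 for C7-O6 and a bond order of 1.45 for C7-O9. The ring contributes a bond order of 1.35 for C8-C5.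

How high does the barrier lie, and where does the step end? The origin of the geometries and energies is OrbMol v2 (a neural network potential). The potential was built to copy ωB97M-V/def2-TZVPD. A small network taught on like steps at the potential's target DFT level adjusted the electronic energies and left the geometries unchanged. Barriers start from the reactant-side minimum, in gas-phase electronic energy. The calculation places this step at a 44.4 kcal/mol barrier. For the two sides of the step, it has an energy change of 5.1 kcal/mol from start to end of the path, with the products still together as one complex. The barrier belongs to a single starting conformer. The electronic energies contain no zero-point energy, and a hydrogen moves in this step. The drawing leaves out a hydrogen bond from a hydroxyl hydrogen to O9, present at all three points.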